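`CC[C:3](C)=[C:9]=O.COC(=O)OC[CH:2]=[O:4]`

Notes to self on this step. C3 carries an ethyl and a methyl group and is double-bonded to C9, which also holds the ketene oxygen. C2 is the aldehyde carbon, double-bonded to O4, and next to C2 stands a methylene whose oxygen carries the methoxycarbonyl group. As drawn: `CC[C:3](C)=[C:9]=O.COC(=O)OC[CH:2]=[O:4]>>CC[C@@:3]1(C)[C:9](=O)[O:4][C@@H:2]1COC(=O)OC`. The step drawn here, read from left to right, is a [2+2] cycloaddition of a ketene with a carbonyl compound to a beta-lactone.

Two bonds form, C3-C2 and C9-O4. C3-C9 drops to a single bond, and C2-O4 drops to a single bond. The lactone on the right has a four-membered ring. In that ring the ethyl and methyl groups stay on C3, C9 keeps its other oxygen as a carbonyl, and C2 keeps its hydrogen and the carbonate side chain.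

The forecaster reasoned that C9 was strongly electrophilic and C3 nucleophilic, with O4 the nucleophilic end of the aldehyde and C2 its electrophilic end. It expected C9-O4 to change first and C3-C2 to close later. The forecaster pictured enolate character on C3 and oxocarbenium character on C2 along the way. It expected the carbonate side chain to keep C3-C2 from running ahead. The forecaster pictured two stages under one transition state, with the two bond formations separated in time. It judged the transition state central, given the shortening that C9-O4 needed. The forecaster reasoned that the two alkyl groups on C3 would raise the barrier and that the functional would lower it.

Now the path. The level is B3LYP-D3(BJ)/def2-SVP in the gas phase and the energies are given in electronic energy, unless something else is named; a barrier is counted from the complex of the two partners. The bond orders are of Wiberg's kind, in the IAO basis.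

The pairs to watch are C3-C2 and C9-O4. At 1% of the stretch of the path in which the bonds change the electronic energy at B3LYP-D3(BJ)/def2-SVP in the gas phase is 11.5 kcal/mol above the complex of the two partners, with C3-C2 at 2.58 Å (bond order 0.07), C9-O4 at 2.41 Å (0.04).

Where does the transition state lie? The transition state comes at 35% of the stretch of the path in which the bonds change.

The height of that point is next. The calculation gives a 27.5 kcal/mol barrier in electronic energy above the complex of the two partners at ωB97M-V/def2-TZVP//B3LYP-D3(BJ)/def2-SVP in the gas phase. Along the path itself the climb comes out as a 25.4 kcal/mol barrier in electronic energy above the complex of the two partners at B3LYP-D3(BJ)/def2-SVP in the gas phase. The blind forecast of 24.0 kcal/mol for the barrier in electronic energy above the complex of the two partners at B3LYP-D3(BJ)/def2-SVP in the gas phase lies 1.4 kcal/mol under the calculated value and counts as a hit.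

On the position of the saddle point: the blind forecast that the transition state would be central does not hold: the two forming bonds have made 34% of their change in bond order at the transition state, on average: by that measure (under 40% early, over 60% late) it is early; where it lies on the way, in per cent of the stretch, is another measure. As for the shape of the path, the blind forecast that the path would run in two stages does not hold: the path has a single stage.

Do C3-C2 and C9-O4 change together or one after the other? The forecast that C9-O4 would change before C3-C2 along the path stays open: the calculation does not settle it. C3-C2 reaches half of its change at 43% of the stretch of the path in which the bonds change, and C9-O4 reaches half of its change at 45% of that stretch.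

Back to the pairs C3-C2 and C9-O4. At 76% of the stretch of the path in which the bonds change the electronic energy at B3LYP-D3(BJ)/def2-SVP in the gas phase is 3.0 kcal/mol below the complex of the two partners, with C3-C2 at 1.76 Å (bond order 0.83), C9-O4 at 1.44 Å (0.90).

The point at 76% of that stretch is not the path's end: its energy stands 27.0 kcal/mol above the minimum at the product end of the path. The step has a -30.0 kcal/mol reaction energy in electronic energy between the minima at the two ends of the path at B3LYP-D3(BJ)/def2-SVP in the gas phase.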